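Question: for the step `C#[C:4][CH2:9][NH:8][C:6](=O)OO>>[NH:8]=[CH2:9].C#[C:4][C:6](=O)OO`, how high is the barrier, how long are the two breaking bonds at the saddle point, and where does the saddle point stand between the two sides?

The forecaster could see the drawn structures, the list of bonds that change, and the level and medium of the calculation. It could see no number of the calculation: no energy, no length, no bond order.

The structures themselves say this. In the reactant `C#[C:4][CH2:9][NH:8][C:6](=O)OO` the methylene carbon C9 carries the alkynyl carbon C4 and the nitrogen N8, and N8 is bonded to the carbonyl carbon C6 of the peroxycarboxyl group. On the product side stand two molecules, `[NH:8]=[CH2:9]` and `C#[C:4][C:6](=O)OO`. Between the two pictures C6-C4 forms, C9-C4 breaks and N8-C6 breaks, while C9-N8 rises to a double bond. The four reacting atoms C4, C9, N8 and C6 make up a ring of four atoms at the transition state.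

On the barrier, the forecaster reasoned that two strong sigma bonds have to be given up. It thought that a cramped ring of four reacting atoms would allow only poor orbital overlap. The forecaster expected some relief from the alkynyl carbon as a good migrating group, and it expected the carbonyl carbon to accept that group readily while the nitrogen departs. From the usual range for closed-shell four-centre steps it guessed a value near the middle of that range.

On the geometry, the forecaster pictured the acyl fragment taking on acylium-like or radical-like character, so that N8-C6 should be strongly stretched. It expected C9-C4 to be stretched to a similar degree, with the alkynyl carbon pictured between its old and its new partner. The forecaster inferred that two strongly lengthened breaking bonds would place the transition state near the products, and it guessed a late one.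

Bond orders (Wiberg, IAO basis) and IAO charges are ours, at B3LYP-D3(BJ)/def2-SVP on the geometries of the RGD1 data set. The saddle point and the energies are that set's own: electronic energies at B3LYP-D3/TZVP in the gas phase, each side as the set optimised it, each molecule on its own. The set assigned the saddle point to this reaction with a trained classifier, and it reports no path followed from it at a DFT level.

The geometry comes before the energies. For the carbon-carbon bond that breaks, the optimised saddle point has C9-C4 measuring 1.96 Å at the transition state. On that length, the forecast of 2.05 Å for C9-C4 came out 0.09 Å too long, which counts as a hit. The new carbon-carbon contact can be set beside it: C6-C4 at the transition state, 1.83 Å, is shorter than C9-C4, 1.96 Å. The bond from nitrogen to the carbonyl carbon is the next to ask about, and the same structure shows N8-C6 measuring 1.54 Å at the transition state. The forecast of 2.00 Å for N8-C6 came out 0.46 Å too long.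

The bond orders describe the same picture in another currency. Of the two breaking bonds, the bond order of N8-C6 at the transition state, 0.79, is larger than that of C9-C4, 0.42. The forming bond shows a bond order of 0.53 for C6-C4 at the transition state, and the bond that becomes the double bond of the imine shows a bond order of 1.33 for C9-N8.

Now the energies. The two products give a reaction energy that comes to 34.2 kcal/mol. For the back reaction there is a 60.2 kcal/mol reverse barrier above the separate products. In the forward direction the calculation finds a barrier of 94.4 kcal/mol above the reactant. For this quantity, the blind forecast of 95.0 kcal/mol for the barrier came out 0.6 kcal/mol too high, which counts as a hit.

What remains is where the saddle point stands between the two sides, read as each bond's share of its change. For the two carbon-carbon bonds, C6-C4 has made 52% of its change in bond order at the transition state, and C9-C4 has made 60% of its change in bond order. For the third bond, N8-C6 has made 34% of its change in bond order. On average the three forming and breaking bonds stand at 48% of their change in bond order. As to the position, the blind forecast that the transition state would be late does not hold: the transition state is central.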